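`CC(=O)c1cccc[c:8]1[N+:6]#[C-:7]`

The bond C8-N6 has to break and the bond C8-C7 has to form. What do the structures themselves show? In `[C-:7]#[N+:6][c:8]1ccccc1C(C)=O` the ring carbon C8 carries N6, and N6 is joined by a triple bond to the terminal atom C7, with a formal positive charge on N6 and a formal negative charge on C7. An acetyl group stands on the neighbouring ring carbon. In `CC(=O)c1cccc[c:8]1[C:7]#[N:6]` C8 carries C7, the triple bond between C7 and N6 remains, N6 is the terminal atom, and neither atom bears a formal charge.

The step drawn here, read from left to right, is a rearrangement of an isocyanide to a nitrile.

What has to be known before any energy can be trusted? To begin with, a saddle point and the minima on both sides of it. These were optimised at B3LYP-D3(BJ)/def2-SVP in the gas phase, and each further level is a single point on those geometries. That leaves questions open. How high is the saddle point above the reactant? How much does that figure differ from level to level? Where does the product lie relative to the reactant at each level?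

Energies are given in electronic energy at B3LYP-D3(BJ)/def2-SVP in the gas phase, unless something else is named, and a barrier is counted from the reactant at its lowest located minimum. For the climb from `[C-]#[N+]c1ccccc1C(C)=O`, the calculation arrives at a barrier of 42.0 kcal/mol in electronic energy above the reactant at its lowest located minimum at B3LYP-D3(BJ)/def2-SVP in the gas phase. Exchanging the basis set on those geometries yields a barrier of 39.5 kcal/mol in electronic energy above the reactant at its lowest located minimum at B3LYP-D3(BJ)/def2-TZVP//B3LYP-D3(BJ)/def2-SVP in the gas phase. A sceptic next asks for a second functional, and on the same geometries the calculation supplies a barrier of 40.8 kcal/mol in electronic energy above the reactant at its lowest located minimum at PBE0-D3(BJ)/def2-SVP//B3LYP-D3(BJ)/def2-SVP in the gas phase.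

And the two ends of the step? Between the separate molecules `[C-]#[N+]c1ccccc1C(C)=O` and `CC(=O)c1ccccc1C#N`, the calculation places a reaction energy of -19.3 kcal/mol in electronic energy between the separate, relaxed molecules of the two sides at B3LYP-D3(BJ)/def2-SVP in the gas phase. The second basis set gives a reaction energy of -21.1 kcal/mol in electronic energy between the separate, relaxed molecules of the two sides at B3LYP-D3(BJ)/def2-TZVP//B3LYP-D3(BJ)/def2-SVP in the gas phase. The second functional yields a reaction energy of -19.9 kcal/mol in electronic energy between the separate, relaxed molecules of the two sides at PBE0-D3(BJ)/def2-SVP//B3LYP-D3(BJ)/def2-SVP in the gas phase.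

One thing remains to be asked: how large is each shift in the barrier against the level of the geometries? For the basis set, in electronic energy in the gas phase, the change from B3LYP-D3(BJ)/def2-SVP to B3LYP-D3(BJ)/def2-TZVP//B3LYP-D3(BJ)/def2-SVP lowers the barrier, counted from the reactant at its lowest located minimum, by 2.5 kcal/mol. For the second functional, in electronic energy in the gas phase, the change from B3LYP-D3(BJ)/def2-SVP to PBE0-D3(BJ)/def2-SVP//B3LYP-D3(BJ)/def2-SVP lowers the barrier, counted from the reactant at its lowest located minimum, by 1.1 kcal/mol.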